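`O=[C:8]([N:6]=[N+:3]=[N-:2])[C:4]1(C2OCCO2)CCC1>>[N:2]#[N:3].O=[C:8]=[N:6][C:4]1(C2OCCO2)CCC1`

`O=[C:8]([N:6]=[N+:3]=[N-:2])[C:4]1(c2ccccc2)CCC1>>[N:2]#[N:3].O=[C:8]=[N:6][C:4]1(c2ccccc2)CCC1`

Taken from left to right as drawn, the one reaction is a Curtius rearrangement and so is the other.

What stays the same in both is the frame: the 1,3-dioxolan-2-yl member and the phenyl member each carry a four-membered carbon ring with C4 as one of its ring atoms, and each has the same reacting chain attached to that atom. On the left-hand side of each reaction stands one molecule, an acyl azide: C4 is bonded to the carbonyl carbon C8, C8 to the nitrogen N6, and N6 runs on through N3 to the end nitrogen N2. On the right-hand side of each stand two molecules: dinitrogen, made up of N2 and N3, and an isocyanate, in which C4 is bonded to N6 and N6 to C8.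

The changes in the drawing are the same for both members. C4-N6 is a new bond, present on the right and absent on the left. C4-C8 is lost, and N6-N3 is lost as well. C8-N6 rises to a double bond. N3-N2 rises to a triple bond.

One group tells the two members apart. In the 1,3-dioxolan-2-yl member it is a five-membered ring with two oxygens, joined to C4 through the carbon that lies between those oxygens. In the phenyl member it is a benzene ring, joined to C4 through one of its six carbons. On both sides of each reaction this group sits directly on C4, an atom whose bonds change. C4 links it to C8 on the left-hand side and to N6 on the right-hand side.

The reaction energies compared are electronic ones, for the gas phase; two reaction energies within 1.0 kcal/mol of each other are too close to call; otherwise the more negative one is named as the lower; both reaction energies are defined alike: the difference between the separate, relaxed molecules of the two sides, with the left-hand side subtracted; structures are not part of the comparison: reactants and products are those optimised at B3LYP-D3(BJ)/def2-SVP for both levels.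

Taken at M06-2X/def2-TZVP, the reaction energy is -58.0 kcal/mol in the 1,3-dioxolan-2-yl member's case and -52.9 kcal/mol in the phenyl member's, so that the 1,3-dioxolan-2-yl member lies 5.1 kcal/mol lower.

At ωB97M-V/def2-TZVP the 1,3-dioxolan-2-yl member shows a reaction energy of -58.1 kcal/mol, the phenyl member one of -53.3 kcal/mol; the two differ by 4.8 kcal/mol, with the 1,3-dioxolan-2-yl member the lower.

The phenyl member's reaction energy less the 1,3-dioxolan-2-yl member's equals the energy of an exchange on paper, in which the phenyl member's reaction runs forwards and the 1,3-dioxolan-2-yl member's backwards.

The step from M06-2X/def2-TZVP to ωB97M-V/def2-TZVP changes the reaction energy of the 1,3-dioxolan-2-yl member by -0.1 kcal/mol and that of the phenyl member by -0.4 kcal/mol; that takes the difference from +5.1 kcal/mol to +4.8 kcal/mol: a change of 0.3 kcal/mol.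

For this class the count runs over 297 pairs, which draw on 203 reactions: signs aside, the median is 0.2 kcal/mol for a reaction energy's shift and 0.1 kcal/mol for a difference's change, and 0.3 kcal/mol bounds the change in eight pairs out of ten; ranking is possible at M06-2X/def2-TZVP for 143 pairs: at ωB97M-V/def2-TZVP the ranking comes out the same in 138, opposite in none, too close to call in 5; this pair was itself counted.

For a pair of the class that was not counted, the difference at M06-2X/def2-TZVP is kept as the estimate at ωB97M-V/def2-TZVP, with 0.3 kcal/mol either way covering eight cases out of ten; the ranking is kept in 138 of 143 ranked pairs; the 0.1 kcal/mol of a difference compares with 0.2 kcal/mol for a reaction energy on its own: at least double; what is measured is the change of level, not the error of either level.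

Held against that rule, this pair's difference changes by 0.3 kcal/mol, within the rule's 0.3 kcal/mol; the ranking is the same both times: the 1,3-dioxolan-2-yl member lies lower at M06-2X/def2-TZVP and at ωB97M-V/def2-TZVP.

How often such an estimate holds was counted on some computed cases of the class; for further cases it may hold less often.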